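`C[S:2][O:6][CH2:1][C:5]#[C:8]c1cc(F)cc(F)c1`

A: On S2 sits a methyl group, and O6 joins S2 to the methylene carbon C1. C1 stands next to the alkyne carbon C5, and the far alkyne carbon C8 carries a phenyl ring with two fluorine atoms. Drawn in full, the step runs `C[S:2][O:6][CH2:1][C:5]#[C:8]c1cc(F)cc(F)c1>>C[S@@:2](=[O:6])[C:8](c1cc(F)cc(F)c1)=[C:5]=[CH2:1]`.

B: Which bonds change in that drawing?

A: C8-S2 forms and C1-O6 breaks. O6-S2 rises to a double bond, and so does C5-C1. C5 ends as the centre of the allene, with C1 as its methylene end and C8 bearing the ring and the sulfur. In the transition state S2, O6, C1, C5 and C8 form a ring of five atoms.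

A: The step drawn here, read from left to right, is a [2,3]-sigmatropic rearrangement of a propargylic sulfenate to an allenyl sulfoxide.

B: What would the structures alone lead one to expect?

A: The forecaster pictured a compact, early transition state with the sulfur lone pair reaching C8 at little charge separation. It reasoned that the weak C1-O6 bond and conjugation from the aryl ring would lower the barrier.

B: And the energy of the whole step?

A: The forecaster expected the strong sulfoxide bond to make the step downhill, with the allene only partly offsetting that gain.

B: How high is the climb?

A: The setting, unless another is named: electronic energy, ωB97M-V/def2-TZVP//B3LYP-D3(BJ)/def2-SVP, the gas phase, with a barrier measured from the reactant at its lowest located minimum. The calculation arrives at a barrier that comes to 21.6 kcal/mol above the reactant at its lowest located minimum, in electronic energy at ωB97M-V/def2-TZVP//B3LYP-D3(BJ)/def2-SVP in the gas phase.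

A: The blind forecast of 20.0 kcal/mol for the barrier in electronic energy above the reactant at its lowest located minimum at ωB97M-V/def2-TZVP//B3LYP-D3(BJ)/def2-SVP in the gas phase lies 1.6 kcal/mol under the calculated value and counts as a hit.

B: Does the count change if it starts at the end of the path itself?

A: That path has a barrier that comes to 21.6 kcal/mol above the minimum at the reactant end of the path, in electronic energy at ωB97M-V/def2-TZVP//B3LYP-D3(BJ)/def2-SVP in the gas phase.

B: And with the same geometries at other levels?

A: With the saddle point and the minima on both sides kept as optimised at B3LYP-D3(BJ)/def2-SVP, the barrier in electronic energy above the reactant at its lowest located minimum in the gas phase comes to 21.2 kcal/mol at B3LYP-D3(BJ)/def2-SVP, 23.2 kcal/mol at B3LYP/6-31G(d), 27.4 kcal/mol at M06-2X/6-31G(d), 27.2 kcal/mol at ωB97X-D/def2-SVP and 21.6 kcal/mol at ωB97M-V/def2-TZVP.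

B: Set each against the level of the geometry.

A: With B3LYP-D3(BJ)/def2-SVP as the reference, B3LYP/6-31G(d)//B3LYP-D3(BJ)/def2-SVP gives a barrier, counted from the reactant at its lowest located minimum, that is 2.0 kcal/mol higher, in electronic energy in the gas phase. Next, with B3LYP-D3(BJ)/def2-SVP as the reference, M06-2X/6-31G(d)//B3LYP-D3(BJ)/def2-SVP gives a barrier, counted from the reactant at its lowest located minimum, that is 6.2 kcal/mol higher, in electronic energy in the gas phase. Lastly, with B3LYP-D3(BJ)/def2-SVP as the reference, ωB97X-D/def2-SVP//B3LYP-D3(BJ)/def2-SVP gives a barrier, counted from the reactant at its lowest located minimum, that is 6.0 kcal/mol higher, in electronic energy in the gas phase.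

B: Where does the step lead?

A: The path ends with a reaction energy that comes to -2.1 kcal/mol between the minima at the two ends of the path, in electronic energy at ωB97M-V/def2-TZVP//B3LYP-D3(BJ)/def2-SVP in the gas phase. The same path shows a reaction energy that comes to 7.2 kcal/mol between the minima at the two ends of the path, in electronic energy at B3LYP-D3(BJ)/def2-SVP in the gas phase. The step has a reaction energy that comes to -2.8 kcal/mol between the reactant and the product, each at its lowest located minimum, in electronic energy at ωB97M-V/def2-TZVP//B3LYP-D3(BJ)/def2-SVP in the gas phase.

A: The blind forecast of -22.0 kcal/mol for the reaction energy in electronic energy between the reactant and the product, each at its lowest located minimum at ωB97M-V/def2-TZVP//B3LYP-D3(BJ)/def2-SVP in the gas phase lies 19.2 kcal/mol under the calculated value.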